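Start with the drawing, `CC(C)=[C:5]1[O:4][C:1](=O)[C@H:7]1C(=O)C(F)(F)F>>CC(C)=[C:5]=[O:4].O=C(C(F)(F)F)[CH:7]=[C:1]=O`: C7 carries one hydrogen and a trifluoroacetyl group, which is a ketone carbonyl attached to C7 with a trifluoromethyl group on that carbonyl carbon. On one side of C7 stands C1, the lactone carbonyl carbon, which has no hydrogen and bears its carbonyl oxygen. On the other side of C7 stands C5, which also has no hydrogen and carries a double bond out of the ring to a carbon with two methyl groups. O4 is the ring oxygen, bonded to C1 and to C5. The starting molecule is a beta-lactone with a four-membered ring, and C7 is its one stereocentre. In the reaction, C7-C5 breaks and C1-O4 breaks in the same step, and the ring comes apart into two molecules. O4-C5 rises to a double bond, and C5 now stands between two double bonds as the central carbon of dimethylketene. C7-C1 rises to a double bond, and C1 is the central carbon of another ketene, with C7 at its outer end. 54 reactions that we have computed ourselves make up a card (a summary in numbers, counted over reactions of one class) of this reaction's class: each is, as drawn, a [2+2] cycloreversion of a 4-alkylidene beta-lactone to two ketenes; these reactions all start from a beta-lactone with no group at position 3 and an exocyclic double bond at position 4 whose outer carbon bears either one group or methyl and a second group, a 4-isopropylidene beta-lactone with one group at position 3, or a 4-methylene beta-lactone with methyl and a second group at position 3. At ωB97M-V/def2-TZVP//B3LYP-D3(BJ)/def2-SVP in the gas phase, all energies are electronic; a barrier counts from the minimum at the reactant end of the path. From 45.1 kcal/mol to 54.1 kcal/mol run the middle eight tenths of the card's barriers; the median of all is 49.7 kcal/mol. For a member left out, the estimate by the others' median lies 2.6 kcal/mol from its calculated barrier on the mean; it comes within two kcal/mol for 52% of the members. For this reaction, left out of the count, the card says 49.6 kcal/mol. Computed, this reaction's barrier comes to 53.1 kcal/mol. That lies inside the span of the card's middle eight tenths. At 3.5 kcal/mol too low, the estimate's miss is larger than the card's mean error of 2.6 kcal/mol. At the saddle point, C7-C5 spans 1.61 Å to 1.77 Å over the card's middle eight tenths, is estimated at 1.65 Å and calculated at 2.04 Å; C1-O4 spans 2.32 Å to 2.46 Å over the card's middle eight tenths, is estimated at 2.42 Å and calculated at 1.90 Å.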